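A: The forecaster had the structures, the list of bonds that change, the level, the medium and the questions. It had no number from the calculation. The step it faced is `CCC(=O)[C:3]1=[C:2](Cl)[CH2:5][S:4](=O)(=O)[CH2:7]1>>CCC(=O)[C:3]([C:2](Cl)=[CH2:5])=[CH2:7].O=[S:4]=O`.

B: What can be read off the drawing?

A: The left side holds a five-membered ring. S4 carries two oxygens and is bonded to C5 and C7. C2 carries the chlorine, C3 carries the propanoyl group, and these two carbons share the ring's double bond. On the right, C5 and C7 are the methylene ends of the diene `[CH2:5]=[C:2](Cl)[C:3](=[CH2:7])C(=O)CC`, and S4 has left as `O=[S:4]=O`. C5-S4 and C7-S4 break, C5-C2 and C3-C7 rise to double bonds, and C2-C3 drops to a single bond.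

B: What kind of step is that?

A: The step drawn here, read from left to right, is a cheletropic loss of sulfur dioxide from a 3-sulfolene to a diene.

B: What went into the forecaster's barrier?

A: The forecaster reasoned that both carbon-sulfur bonds are strong. It reasoned that both must stretch considerably before the new pi system compensates. The departure of the sulfur fragment as a closed-shell molecule should help.

B: And the two substituents?

A: The forecaster judged that they change the energetics only modestly. The acyl group should add a little conjugation to the forming diene and should lower the barrier slightly. The forecaster concluded with a single figure for the barrier.

B: What about the geometry of the saddle point?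

A: Both bonds should stretch well beyond their starting length. Some asynchrony should come from the unsymmetrical substitution. The forecaster mistakenly reasoned that the acyl group on C3 could delocalize developing radical or charge character at C7 better than chlorine could at C5 (C3 is the middle carbon of the allyl unit, so such character at C7 can spread to C2 but not into the acyl group). It expected C7-S4 to run slightly ahead and to be a little longer than C5-S4.

B: And the position along the path?

A: The forecaster pictured both bonds as roughly equally broken and the diene as partly formed. It expected C5 and C7 to stay substantially pyramidal. The forecaster concluded that the transition state would lie between the two ends and would be central.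

B: Then to the calculation. What is the energy convention?

A: What follows is electronic energy at ωB97X-D/def2-TZVP on geometries from B3LYP-D3(BJ)/def2-SVP in the gas phase wherever nothing else is named, with each barrier counted from the minimum at the reactant end of the path.

B: How high is the barrier?

A: With the saddle point and the minima on both sides kept as optimised at B3LYP-D3(BJ)/def2-SVP, the barrier in electronic energy above the minimum at the reactant end of the path in the gas phase comes to 20.1 kcal/mol at B3LYP-D3(BJ)/def2-SVP, 24.6 kcal/mol at B3LYP/6-31G(d), 33.5 kcal/mol at PBE0-D3(BJ)/def2-TZVP, 28.8 kcal/mol at ωB97X-D/def2-SVP and 34.3 kcal/mol at ωB97X-D/def2-TZVP. The blind forecast of 36.0 kcal/mol for the barrier in electronic energy above the minimum at the reactant end of the path at ωB97X-D/def2-TZVP//B3LYP-D3(BJ)/def2-SVP in the gas phase lies 1.7 kcal/mol over the calculated value and counts as a hit.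

B: And the energy between the two ends?

A: The step comes with a 14.9 kcal/mol reaction energy in electronic energy between the minima at the two ends of the path at ωB97X-D/def2-TZVP//B3LYP-D3(BJ)/def2-SVP in the gas phase.

B: What does a surrounding continuum do to the climb?

A: Going from the gas phase to the SMD (solvation model based on density) continuum model of acetonitrile at B3LYP-D3(BJ)/def2-SVP, in electronic energy, moves the barrier, counted from the reactant at its lowest located minimum, by 0.3 kcal/mol, which counts as about the same. In the other medium, going from the gas phase to the SMD (solvation model based on density) continuum model of toluene at B3LYP-D3(BJ)/def2-SVP, in electronic energy, moves the barrier, counted from the reactant at its lowest located minimum, by 0.4 kcal/mol, which counts as about the same.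

B: Now the geometry, one bond at a time, with C5-S4 to begin.

A: The optimised structures have C5-S4 measuring 1.84 Å at the reactant end of the path and C5-S4 measuring 2.22 Å at the transition state. The forecast of 2.36 Å for C5-S4 is 0.14 Å longer than the calculated value and counts as a hit.

B: And the bond to the other methylene carbon?

A: The calculation has C7-S4 measuring 1.83 Å at the reactant end of the path and C7-S4 measuring 2.40 Å at the transition state. As to that distance, the forecast of 2.44 Å for C7-S4 is 0.04 Å longer than the calculated value and counts as a hit.

B: Put the two side by side.

A: C5-S4 at the transition state, 2.22 Å, is shorter than C7-S4, 2.40 Å.

B: How far has the bonding itself changed?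

A: The bond orders are of Wiberg's kind, in the IAO basis and the charges are IAO charges, at B3LYP-D3(BJ)/def2-SVP. The two bonds to sulfur show a C5-S4 bond order of 0.40 at the transition state and a C7-S4 bond order of 0.30. In the carbon frame there stand a C5-C2 bond order of 1.33, a C3-C7 bond order of 1.40 and a C2-C3 bond order of 1.41.

B: What does the sulfur atom carry?

A: The calculation assigns a charge of 1.93 e on S4 at the reactant end of the path and a charge of 1.52 e on S4 at the transition state.

B: What share of the way do the two bonds to sulfur cover?

A: C5-S4 has covered 49% of the way to its product bond order, and C7-S4 has covered 60% of the way to its product bond order. The two breaking bonds have made 54% of their change in bond order on average. The breaking of the pair comes with a synchronicity of 0.90 at the transition state.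

B: What, then, is the look of the path and its saddle point?

A: The path has a single stage. The blind forecast that the transition state would be central holds: the saddle point is central.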